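`O[CH:8]([OH:3])[CH2:4]C[CH:7]=[O:1]`

Four bonds have to be accounted for, and nothing is settled until each has been looked at. C4-C7 forms and O1-H3 forms; C8-C4 breaks and O3-H3 breaks. The starting molecule is `O[CH:8]([OH:3])[CH2:4]C[CH:7]=[O:1]`, an open chain with an aldehyde group at one end and a carbon bearing two hydroxyl groups at the other. The whole change is `O[CH:8]([OH:3])[CH2:4]C[CH:7]=[O:1]>>O[CH:8]=[O:3].C1[CH:7]([OH:1])[CH2:4]1`. Read from the drawing, C8 departs with its two oxygens as `[O:3]=[CH:8]O`, while C4 closes onto C7 to give the three-membered ring of `[OH:1][CH:7]1C[CH2:4]1`, and H3 passes from O3 to O1. In the same drawing C8-O3 rises to a double bond and C7-O1 drops to a single bond. The reacting atoms O1, C7, C4, C8, O3 and H3 make up a ring of six at the transition state.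

What has to be known? Where do the atoms stand at the start of the stretch in which the bonds change? Which of the four bonds moves ahead of which, so far as the calculation can tell? Where on the path does the transition state lie? And how high is the top?

Two conventions come in ahead of any number. On bonding, the charges are IAO charges and the bond orders are of Wiberg's kind, in the IAO basis. On energies, the level is B3LYP-D3(BJ)/def2-SVP in the gas phase and the energies are given in electronic energy, unless something else is named; a barrier is counted from the minimum at the reactant end of the path.

Start at the reactant end, with an eye on the distance between H3 and the aldehyde oxygen and on the gap between the two carbons that are to be joined. In the calculation, 1% into the stretch of the path in which the bonds change, the electronic energy at B3LYP-D3(BJ)/def2-SVP in the gas phase stands at 6.9 kcal/mol above the minimum at the reactant end of the path; C4-C7 is 2.40 Å long (bond order 0.03), O1-H3 is 1.67 Å long (0.12), C8-C4 is 1.57 Å long (0.95), O3-H3 is 0.99 Å long (0.75).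

The next thing to ask is the sequence. For the hydrogen and the ring closure, along the path O1-H3 changes before C4-C7. Does the breaking carbon-carbon bond wait for the new one? The calculation finds that along the path C4-C7 lags behind C8-C4. And the two bonds to H3, one given up and one taken on? Here along the path O1-H3 and O3-H3 change together.

Where is the top of the path? According to the calculation, the transition state comes at 57% of the stretch of the path in which the bonds change.

Beyond the top, the things to look at are how much bonding C8 still has to C4, where H3 now sits, and what separates C4 from C7. The calculation finds that, 75% into the stretch of the path in which the bonds change, the electronic energy at B3LYP-D3(BJ)/def2-SVP in the gas phase stands at 58.1 kcal/mol above the minimum at the reactant end of the path; C4-C7 is 2.04 Å long (bond order 0.61), O1-H3 is 0.99 Å long (0.74), C8-C4 is 2.43 Å long (0.14), O3-H3 is 1.68 Å long (0.12).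

That leaves the height. The path's own top corresponds to a barrier of 62.7 kcal/mol in electronic energy above the minimum at the reactant end of the path at B3LYP-D3(BJ)/def2-SVP in the gas phase. Does a second treatment of the energy on the same geometries give another figure? It yields a barrier of 69.0 kcal/mol in electronic energy above the minimum at the reactant end of the path at ωB97M-V/def2-TZVP//B3LYP-D3(BJ)/def2-SVP in the gas phase.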